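A: On seeing `C/[C:2]([O:5][CH:3]=O)=[C:4](/C)N` and `C[C:2](=[O:5])[C:4](C)(N)[CH:3]=O`, the forecaster thought of an acyl transfer inside one molecule. It pictured the formyl group going from the enol oxygen to the carbon at the other side of the double bond.

B: What do the drawn structures themselves say?

A: C3-O5 breaks and C4-C3 forms. C2-O5 rises to a double bond, and C2-C4 drops to a single bond. The four reacting atoms, C2, O5, C3 and C4, make a ring of four at the transition state.

B: How did the forecaster get from that ring to a barrier?

A: The forecaster reasoned that a ring of four atoms would be geometrically awkward and would make the shift costly. It thought two things should soften the cost. The forecaster argued that the amino group on C4 would push electron density into the double bond, and mistakenly took this to mean that C4 should act as a nucleophilic carbon toward an electrophilic C3; in an enamine that donation makes the far carbon, here C2, nucleophilic. The forecaster held that the smallness of the formyl group should help too.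

B: And the look of the transition state?

A: The forecaster assumed that the product would lie below the reactant, and it thought that this would pull the transition state toward the reactant side. It reasoned that the geometric constraint of the ring should still keep the bond changes roughly even. Its guess was therefore a central transition state. For the lengths, the forecaster expected the breaking bond to be stretched and the forming bond to be a little longer than that.

B: Then the geometry of the calculation, please.

A: The saddle point shows C4-C3 at 2.05 Å and C3-O5 at 1.71 Å at the transition state.

B: How far has each bond changed there?

A: A word on the scheme: bond orders are Wiberg bond orders in the IAO basis and charges are IAO charges, at B3LYP-D3(BJ)/def2-SVP on the data set's geometries. On the forming bond, C4-C3 stands at 42% of its change in bond order at the transition state. On the breaking bond, C3-O5 stands at 49% of its change in bond order. The calculation also gives C2-O5 with a bond order of 1.35 and C2-C4 with a bond order of 1.25, with a synchronicity of 0.93 at the transition state.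

B: Now the energies. What is the convention?

A: For what comes next, barriers are counted from the reactant as the data set optimised it on its own; unless something else is named they are given in electronic energy, in the gas phase, at B3LYP-D3/TZVP. The energies are the RGD1 data set's own, at B3LYP-D3/TZVP; the set assigned the saddle point to this reaction with a trained classifier and reports no path followed from it at a DFT level; bond orders and charges are ours, at B3LYP-D3(BJ)/def2-SVP on the data set's geometries.

B: How high is the climb?

A: The calculation gives a 44.2 kcal/mol barrier in electronic energy at B3LYP-D3/TZVP in the gas phase (above the reactant as the data set optimised it on its own).

B: And the two sides against each other?

A: The calculation gives a reaction energy of -0.7 kcal/mol in electronic energy at B3LYP-D3/TZVP in the gas phase (between the molecules of the two sides, each as the data set optimised it on its own). For the way back it gives a reverse barrier of 44.9 kcal/mol in electronic energy at B3LYP-D3/TZVP in the gas phase (above the product as the data set optimised it on its own).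

B: Take the guesses one by one. The barrier?

A: On the barrier, the blind forecast of 32.0 kcal/mol for the barrier in electronic energy at B3LYP-D3/TZVP in the gas phase (above the reactant as the data set optimised it on its own) came out 12.2 kcal/mol too low.

B: The forming bond?

A: On that length, the blind forecast of 2.05 Å for C4-C3 at the transition state came out exactly right, which counts as a hit.

B: The breaking bond?

A: On that one, the forecast of 1.95 Å for C3-O5 came out 0.24 Å too long.

B: And the position of the saddle point?

A: On the position, the blind forecast that the transition state would be central holds: the saddle point is central.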